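Take the bonds you have to make and break in `O=[C:1]=[CH:9]/[CH:5]=[CH:6]\[CH:2]=[CH:3]\Cl>>O=[C:1]1[CH:9]=[CH:5][CH:6]=[CH:2][C@@H:3]1Cl`. C1-C3 forms, and that is the one new bond; no bond breaks outright. Along the chain, C9-C5 rises to a double bond and C6-C2 rises to a double bond. C1-C9, C5-C6 and C2-C3 each drop to a single bond.

What do you have in the reactant? `O=[C:1]=[CH:9]/[CH:5]=[CH:6]\[CH:2]=[CH:3]\Cl` is an open chain of six carbons, with C1 at one end carrying the oxygen and C3 at the other end carrying the chlorine. And in the product? `O=C1C=CC=C[C@@H]1Cl` holds a ring of six atoms, all of them carbon, with the oxygen and the chlorine on neighbouring ring carbons. Does any atom come or go? Nothing does: the two sides hold the same atoms, and every hydrogen stays on its carbon.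

Now count the drawn double bonds. The reactant has four, the carbon-oxygen bond among them, and the product has three, with that same carbon-oxygen bond among them. C1 starts with two double bonds, one to the oxygen and one to C9, and it ends with one, to the oxygen. C3 keeps its chlorine and its hydrogen, and takes C1 as a new neighbour.

As drawn, from left to right, this step is a six-electron ring closure of a dienylketene to a cyclohexa-2,4-dienone.

Two conventions for everything that comes. The level is B3LYP-D3(BJ)/def2-SVP in the gas phase and the energies are given in electronic energy, unless something else is named; a barrier is counted from the minimum at the reactant end of the path. And by bond order is meant the Wiberg bond order in the IAO basis.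

What is still open? In how many stages do these changes run? Along the path the bonds change in one stage.

Now walk along the path, and keep your eye on C1 and C3, the two atoms of the new bond. 26% into the stretch of the path in which the bonds change, the electronic energy at B3LYP-D3(BJ)/def2-SVP in the gas phase stands at 6.6 kcal/mol above the minimum at the reactant end of the path; C1-C3 is 2.31 Å long (bond order 0.18).

Where does the transition state lie? The transition state comes at 37% of the stretch of the path in which the bonds change. Judged by how far the bond changes have come, the transition state is early.

And how high is it? The calculation gives a 7.5 kcal/mol barrier in electronic energy above the minimum at the reactant end of the path at B3LYP-D3(BJ)/def2-SVP in the gas phase. Next to that figure stands a 10.9 kcal/mol barrier in electronic energy above the minimum at the reactant end of the path at ωB97M-V/def2-TZVP//B3LYP-D3(BJ)/def2-SVP in the gas phase.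

Go on over the top and look at C1-C3 once more. 78% into the stretch of the path in which the bonds change, the electronic energy at B3LYP-D3(BJ)/def2-SVP in the gas phase stands at 9.0 kcal/mol below the minimum at the reactant end of the path; C1-C3 is 1.79 Å long (bond order 0.77).

At 78% of that stretch the path is not yet at its end: the energy there lies 15.0 kcal/mol above the minimum at the product end of the path. The step comes out with a reaction energy in electronic energy between the minima at the two ends of the path at B3LYP-D3(BJ)/def2-SVP in the gas phase that comes to -24.0 kcal/mol.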